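Let us put the step on the board and read it from the left: `CC(=O)OCC[C@@:2]1(F)[N:1]=[N:3]1>>CC(=O)OCC[C:2]F.[N:1]#[N:3]`. C2 is the carbon to look at. It carries a fluorine atom directly, and its other substituent is a chain of two methylene groups that ends at the oxygen of an ester group. The remaining two bonds of C2 go to N1 and N3, and these three atoms make up a three-membered ring, with N1-N3 drawn as a double bond. Each of N1 and N3 is bonded to C2 and to the other nitrogen, and to nothing else. On the right of the arrow C2 still holds the fluorine atom and the chain, and it holds nothing else: four bonds on the left, two on the right. N1 and N3 stand as a separate molecule, joined to each other by a bond drawn triple. So two bonds break, C2-N1 and C2-N3, and the ester group is drawn alike on both sides. The step drawn here, read from left to right, is a loss of dinitrogen from a diazirine to a carbene.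

Two conventions for the whiteboard before we walk along the path. In what comes next, energies are given in electronic energy at B3LYP-D3(BJ)/def2-SVP in the gas phase, unless something else is named, and a barrier is counted from the minimum at the reactant end of the path. As for the bonds, the charges are IAO charges and the bond orders are of Wiberg's kind, in the IAO basis.

We walk the path with our eyes on C2 and its two ring bonds: 3% of the way along the stretch of the path in which the bonds change the electronic energy at B3LYP-D3(BJ)/def2-SVP in the gas phase lies 16.5 kcal/mol above the minimum at the reactant end of the path; C2-N1 measures 1.63 Å (bond order 0.86), C2-N3 measures 1.48 Å (0.95).

How high is the top of this path? The calculation finds a 35.0 kcal/mol barrier in electronic energy above the minimum at the reactant end of the path at B3LYP-D3(BJ)/def2-SVP in the gas phase. Beside it stands a 36.1 kcal/mol barrier in electronic energy above the minimum at the reactant end of the path at ωB97M-V/def2-TZVP//B3LYP-D3(BJ)/def2-SVP in the gas phase. Where does the transition state lie along the stretch? The transition state comes at 33% of the stretch of the path in which the bonds change. Is that transition state early or late? Early or late is judged here by the bond orders: on average the two breaking bonds have come 37% of their way at the transition state (early under 40%, late over 60%), which makes it early; the place on the way, in per cent of the stretch, is a second measure. In the calculation, the path runs in one stage.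

What is left of C2-N1 and C2-N3 once we are past the transition state? 76% of the way along the stretch of the path in which the bonds change the electronic energy at B3LYP-D3(BJ)/def2-SVP in the gas phase lies 21.7 kcal/mol above the minimum at the reactant end of the path; C2-N1 measures 2.53 Å (bond order 0.11), C2-N3 measures 2.24 Å (0.15). At 76% of that stretch the path is not yet at its end: the energy there lies 10.4 kcal/mol above the minimum at the product end of the path. The calculation gives a reaction energy of 11.3 kcal/mol in electronic energy between the minima at the two ends of the path at B3LYP-D3(BJ)/def2-SVP in the gas phase.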